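`COC[N+:8]([BH-:1](C)C)=[C:2](C)C>>COC[N:8]([B:1](C)C)[CH:2](C)C`

`C[BH-:1](C)[N+:8](c1ccco1)=[C:2](C)C>>C[B:1](C)[N:8](c1ccco1)[CH:2](C)C`

Read from left to right, both reactions drawn here are of one class: each is a hydride shift from boron to carbon in the Lewis adduct of a borane and an imine.

One change separates the two structures: the group on N8. In the methoxymethyl member, N8 is bonded to a methylene carbon, and that carbon carries an oxygen with a methyl group on it. In the 2-furyl member, N8 is bonded to a ring carbon, and that carbon is also bonded to the ring oxygen. The ring has five atoms, four carbons and one oxygen.

The rest of the drawing is common to both members. In each reactant, B1 carries two methyl groups and H1 and has a formal negative charge. N8 has a formal positive charge, is bonded to B1 and is double-bonded to C2, which carries two methyl groups.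

In both members, H1-C2 forms and B1-H1 breaks, and C2-N8 drops to a single bond. The varied group therefore sits next to both ends of the shift: N8 is directly bonded to B1 and to C2, the two atoms that exchange H1, and N8 keeps the same three neighbours from reactant to product.

Each product is a neutral molecule with no formal charges. Its N8 carries B1, the varied group and an isopropyl group built on C2 and H1. B1 has three neighbours: N8 and two methyl groups.

All barriers here are electronic energies from one level, B3LYP-D3(BJ)/def2-SVP; both media are asked on one set of geometries, optimised in the gas phase; which barrier is the lower is said only for gaps over 1.0 kcal/mol; a barrier means, for both members, the height above the reactant at its lowest located minimum.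

In the gas phase the barrier is 23.9 kcal/mol for the methoxymethyl member and 20.0 kcal/mol for the 2-furyl member: the 2-furyl member has the lower one, by 3.9 kcal/mol.

In a conductor-like polarizable continuum model of acetonitrile one finds a barrier of 25.8 kcal/mol for the methoxymethyl member and of 22.9 kcal/mol for the 2-furyl member: the 2-furyl member has the lower one, by 2.9 kcal/mol.

The change from the gas phase to the conductor-like model of acetonitrile moves the methoxymethyl member's barrier by +1.9 kcal/mol and the 2-furyl member's by +2.9 kcal/mol; taken as the 2-furyl member's barrier less the methoxymethyl member's, the gap is -3.9 kcal/mol in the gas phase and -2.9 kcal/mol in the conductor-like model of acetonitrile, a move of 1.0 kcal/mol.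

With 115 pairs of 80 reactions of this class counted, the same change of medium moves a barrier by 2.7 kcal/mol in the median and a pair's gap by 0.5 kcal/mol, sizes without sign; eight of ten gaps move by 1.0 kcal/mol or less; of the 75 pairs whose gap is called in the gas phase, the order is kept in the conductor-like model of acetonitrile by 65, turned round by none and too close to call for 10; the count holds this pair too.

Where a further pair of the class comes in, the gap in the conductor-like model of acetonitrile is estimated as the gap in the gas phase, plus or minus 1.0 kcal/mol in eight cases of ten; the barriers themselves move at least twice as far: 2.7 kcal/mol in the median against 0.5 kcal/mol; what is counted is how the change of medium carries through a pair, not the error of the continuum model.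

This pair's own move of the gap, 1.0 kcal/mol, lies within the 1.0 kcal/mol of eight in ten; the 2-furyl member has the lower barrier in the gas phase and in the conductor-like model of acetonitrile alike: the order holds.

How often such an estimate holds was counted on some computed cases of the class; for further cases it may hold less often.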